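The question: what is each side of this step, which bonds differ between the two, and what stands at the reacting atoms? In `C[Si](C)(C)C[C:8]1=[CH:5][C@H:1](C)[O:6]1>>C[Si](C)(C)C[C:8](/[CH:5]=[CH:1]/C)=[O:6]`, C1 carries a methyl group and a hydrogen, C5 carries one hydrogen, and C8 carries a trimethylsilylmethyl group, a methylene that joins it to a silicon with three methyl groups. The step drawn here, read from left to right, is a four-electron ring opening of a 2H-oxete. The reactant is a four-membered ring of one oxygen and three carbons, with one carbon-carbon double bond in it. O6 is singly bonded to both C1 and C8, and C8-C5 is the double bond. C1 is a stereocentre in the reactant, with its configuration drawn. The product is an open-chain enone, in which C8 is a carbonyl carbon bonded to O6, to C5 and to the methylene of the trimethylsilylmethyl group. O6-C1 breaks, and the ring is gone. O6-C8 rises to a double bond, C8-C5 drops to a single bond, and C5-C1 rises to a double bond. No new pair of atoms becomes bonded. C1 is no stereocentre in the product, and the double bond C5-C1 is drawn trans, with the methyl group on C1 and C8 on C5 on opposite sides. Both levels are run on one set of geometries, from B3LYP-D3(BJ)/def2-SVP; the comparison is of electronic energies in the gas phase; by reaction energy is meant the difference between the reactant and the product, each at its lowest located minimum. This step's reaction energy reads -28.2 kcal/mol at B3LYP-D3(BJ)/def2-SVP and -29.7 kcal/mol at B3LYP-D3(BJ)/def2-TZVP; the shift is -1.5 kcal/mol. In this class, with 319 steps counted, the median shift is -0.9 kcal/mol, with eight of ten between -1.8 kcal/mol and -0.1 kcal/mol; among those counted, this step lies inside that span. As to a further step of the class, the estimate of the reaction energy at B3LYP-D3(BJ)/def2-TZVP is the value at B3LYP-D3(BJ)/def2-SVP less 0.9 kcal/mol, with a margin of 0.9 kcal/mol, as far as that span reaches from the median; that margin is on the change of level alone. This step by the rule: -28.2 kcal/mol less 0.9 kcal/mol comes to -29.1 kcal/mol; the calculation at B3LYP-D3(BJ)/def2-TZVP has -29.7 kcal/mol; the difference, 0.6 kcal/mol, is inside the margin.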